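`O=C1CC[N+:4](=[CH2:5])[N-:1]1.C/[CH:2]=[CH:3]\C=O`

C5-C2 and N1-C3 are the two bonds to be made in `O=C1CC[N+:4](=[CH2:5])[N-:1]1.C/[CH:2]=[CH:3]\C=O>>C[C@@H:2]1[CH2:5][N:4]2CCC(=O)[N:1]2[C@@H:3]1C=O`, and no bond is broken outright. C5-N4 drops to a single bond, and C2-C3 drops to a single bond. As drawn, from left to right, this step is a 1,3-dipolar cycloaddition of an azomethine imine to an alkene.

Take the partners one at a time. In `[CH2:5]=[N+:4]1CCC(=O)[N-:1]1` a five-membered ring holds two adjacent nitrogen atoms, a carbonyl group and two methylene groups. N4 bears the positive formal charge and is double-bonded to the exocyclic methylene carbon C5; N1 bears the negative formal charge and is bonded to the carbonyl carbon. In `C/[CH:2]=[CH:3]\C=O` C2 carries a methyl group and C3 carries a formyl group, and the two groups stand cis across C2-C3 as drawn. C5 and C2 are the pair joined by one new bond, N1 and C3 the pair joined by the other. The new ring runs N1, N4, C5, C2, C3 and back to N1. The product `C[C@@H]1CN2CCC(=O)N2[C@@H]1C=O` has two five-membered rings fused along the nitrogen-nitrogen bond. The transition state taken here is exo, with the formyl group as the reference group, and s-cis.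

The path can now be followed from the reactant end. As to the numbers along it, energies are given in electronic energy at B3LYP-D3(BJ)/def2-SVP in the gas phase and a barrier is counted from the complex of the two partners, unless something else is named. For the bonds, bond orders are Wiberg bond orders in the IAO basis and charges are IAO charges.

Where does the transition state lie? The transition state comes at 39% of the stretch of the path in which the bonds change. Take the pairs C5 with C2 and N1 with C3 at that point: 39% of the way along the stretch of the path in which the bonds change, the electronic energy at B3LYP-D3(BJ)/def2-SVP in the gas phase lies 13.5 kcal/mol above the complex of the two partners; C5-C2 measures 2.04 Å (bond order 0.47), N1-C3 measures 2.40 Å (0.22).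

How high is the barrier at that transition state? The calculation gives a 13.5 kcal/mol barrier at B3LYP-D3(BJ)/def2-SVP in the gas phase, in electronic energy, above the complex of the two partners. Beside it the same geometry carries a 17.2 kcal/mol barrier at ωB97M-V/def2-TZVP//B3LYP-D3(BJ)/def2-SVP in the gas phase, in electronic energy, above the complex of the two partners.

Which of the two new bonds has come further at the transition state? At the transition state, N1-C3 is less advanced than C5-C2. And how far have the two come on average? Early or late is judged here by the bond orders: on average the two forming bonds have come 35% of their way at the transition state (early under 40%, late over 60%), which makes it early; the place on the way, in per cent of the stretch, is a second measure.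

Do C5-C2 and N1-C3 change together or one after the other? Along the path N1-C3 lags behind C5-C2. In the stretch itself, C5-C2 is half changed at 40% of the stretch of the path in which the bonds change. For the other pair of atoms, N1-C3 is half changed at 66% of that stretch. The path runs in one stage.

At the close of the stretch, turn back to C5 with C2 and N1 with C3: 100% of the way along the stretch of the path in which the bonds change, the electronic energy at B3LYP-D3(BJ)/def2-SVP in the gas phase lies 12.9 kcal/mol below the complex of the two partners; C5-C2 measures 1.55 Å (bond order 0.97), N1-C3 measures 1.56 Å (0.90).

The point at 100% of that stretch is not the path's end: its energy stands 13.2 kcal/mol above the minimum at the product end of the path. The step comes out with a -26.1 kcal/mol reaction energy at B3LYP-D3(BJ)/def2-SVP in the gas phase, in electronic energy, between the minima at the two ends of the path.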